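`COC(=O)C[C:7](CC(=O)OC)=[O+:4][O-:2].C[OH:8]`

Let us start with what stands on the board. C7 is the central carbon of the larger molecule, and it carries two methylene arms, each ending in a methyl ester group. The two arms are alike as drawn, the carbonyl carbon of each ester stands two bonds away from C7, and C7 bears no hydrogen. C7 is doubly bonded to O4, which carries a formal positive charge. O4 is joined to O2, a terminal oxygen with a formal negative charge. The partner is the alcohol: O8 bears a methyl group and H8.

The step as drawn is `COC(=O)C[C:7](CC(=O)OC)=[O+:4][O-:2].C[OH:8]>>COC(=O)C[C:7](CC(=O)OC)([O:4][OH:2])[O:8]C`. The step drawn here, read from left to right, is a gas-phase addition of the O-H bond of a single water or alcohol molecule across a carbonyl oxide.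

Reading the two sides against each other, C7-O8 forms, O2-H8 forms and O8-H8 breaks. C7-O4 drops to a single bond. On the right, C7 holds four single bonds, to its two arms, to O8 and to O4. O4 and O2 stay joined, their formal charges are gone, and the former H8 now stands on O2. The ester groups keep all their bonds from one side to the other. The drawing takes us this far; the rest belongs to the calculation.

One convention goes on the board now: energies are given in electronic energy at B3LYP-D3(BJ)/def2-SVP in the gas phase, unless something else is named, and a barrier is counted from the complex of the two partners. A second one: charges are IAO charges and bond orders are Wiberg bond orders in the IAO basis.

Where on the path does the transition state lie? The transition state comes at 32% of the stretch of the path in which the bonds change. The atoms to watch at that point are C7, O8, O2 and H8: at 32% of the stretch of the path in which the bonds change the electronic energy at B3LYP-D3(BJ)/def2-SVP in the gas phase is 7.6 kcal/mol above the complex of the two partners, with C7-O8 at 2.04 Å (bond order 0.31), O2-H8 at 1.40 Å (0.32), O8-H8 at 1.10 Å (0.57).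

How high is the climb to it? In the calculation it comes out as a 7.6 kcal/mol barrier in electronic energy above the complex of the two partners at B3LYP-D3(BJ)/def2-SVP in the gas phase. Right beside it stands a 7.0 kcal/mol barrier in electronic energy above the complex of the two partners at ωB97M-V/def2-TZVP//B3LYP-D3(BJ)/def2-SVP in the gas phase.

How far have the bonds moved at the transition state, counted over all three? The three forming and breaking bonds have made 28% of their change in bond order at the transition state, on average: by that measure (under 40% early, over 60% late) it is early; where it lies on the way, in per cent of the stretch, is another measure.

H8 is the atom that passes from O8 to O2. Do O2-H8 and O8-H8 change together, or one after the other? Along the path O2-H8 and O8-H8 change together. At the transition state, O2-H8 and O8-H8 are about equally far along.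

And where along the stretch does C7-O8, the bond from the alcohol oxygen to C7, reach its midpoint? C7-O8 is half changed at 43% of the stretch of the path in which the bonds change. The path runs in one stage.

Next we look again at C7, O8, O2 and H8: at 73% of the stretch of the path in which the bonds change the electronic energy at B3LYP-D3(BJ)/def2-SVP in the gas phase is 13.2 kcal/mol below the complex of the two partners, with C7-O8 at 1.65 Å (bond order 0.77), O2-H8 at 0.99 Å (0.75), O8-H8 at 1.65 Å (0.12). The point at 73% of that stretch is not the path's end: its energy stands 15.1 kcal/mol above the minimum at the product end of the path. The step has a reaction energy in electronic energy between the minima at the two ends of the path at B3LYP-D3(BJ)/def2-SVP in the gas phase that comes to -28.3 kcal/mol.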